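`CC[C@@H]1C[C:3](=[O:4])c2ccccc2N1.[MnH:1]<-1<-2(<-[P:2](C)(C)CC[NH:7]2CC[P:6]1(C)C)(<-[C-]#[O+])<-[C-]#[O+]`

The organic partner is a ketone whose carbonyl carbon C3 is bonded to a benzene ring, fused to a six-membered ring that also holds a secondary amine and an ethyl group, and it meets the manganese hydride through C3 and O4: `CC[C@@H]1C[C:3](=[O:4])c2ccccc2N1.[MnH:1]<-1<-2(<-[P:2](C)(C)CC[NH:7]2CC[P:6]1(C)C)(<-[C-]#[O+])<-[C-]#[O+]>>CC[C@@H]1C[C@H:3]([O-:4])c2ccccc2N1.[Mn+:1]<-1<-2(<-[NH:7](CC[P:2]2(C)C)CC[P:6]1(C)C)(<-[C-]#[O+])<-[C-]#[O+]`

In the starting complex Mn1 bears two carbon monoxide ligands and an amine pincer with two dimethylphosphino arms. Mn1 also carries the hydride H1, and the pincer nitrogen N7 keeps its proton H7. At the start the two drawn molecules make up one complex. What happens here is a hydride transfer from manganese to a carbonyl carbon, which gives an ion pair. In the drawing C3-H1 forms while Mn1-H1 breaks. The neural network potential OrbMol v2 produced both energies and geometries. All three points were computed with paired spins, as a singlet.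

The forecaster had the drawing, the kind of step, the method and a note on the starting form, but no number. The forecaster judged H1 a good hydride donor, as the phosphine arms and the amine fed the metal with electron density and only the carbon monoxide ligands drew it back. It reasoned that H7 on N7 would hold O4 in a hydrogen bond, which kept the ketone in place, steadied the charge building on oxygen and lasted into the ion pair. It judged the acceptor poor, for the ring amine pushed electron density through the aryl ring into the carbonyl and made C3 a weaker electrophile than in a simple aryl ketone. It set aside the ethyl-bearing ring carbon as remote and expected the methyl groups on phosphorus to leave the approach open. It reasoned that separating charge in the gas phase cost energy, that the tight contact and the hydrogen bond recovered much of it, and that the open site on the cationic metal stayed poorly stabilised unless the alkoxide leaned toward it. It therefore expected an uphill step, with the barrier counted from the hydrogen-bonded start. From that uphill course it expected a somewhat late saddle point, with C3-H1 well shortened and Mn1-H1 stretched only moderately.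

OrbMol v2 approximates ωB97M-V/def2-TZVPD, and a small network taught at that level on like steps corrected its electronic energies. The electronic energies hold no zero-point energy, while a hydrogen moves in this step. The scale is gas-phase electronic energy, from the starting form. The hydride crosses at a saddle point 11.5 kcal/mol above the start. One conformer and arrangement of the partners was followed, and a lower one may exist. The step ends 8.1 kcal/mol above its start. The guess for the barrier, 15.0 kcal/mol, came out 3.5 kcal/mol too high. On end minus start the forecaster named 9.0 kcal/mol, which is 0.9 kcal/mol too high.

The geometry begins with the moving hydrogen. C3-H1 measures 1.61 Å at the top of the barrier. The guess for C3-H1 at the saddle, 1.60 Å, was 0.01 Å too short. Mn1-H1 measures 1.73 Å at the top of the barrier. For Mn1-H1 in the transition state the forecast stood at 1.79 Å, 0.06 Å too long. The carbonyl and the amine proton come next. O4-C3 is 1.25 Å at the top of the barrier. At the top of the barrier O4···H7 comes to 1.71 Å, and N7-H7 is 1.04 Å at the top of the barrier. The pincer donors all remain on the metal. Mn1-N7 stands at 2.14 Å at the top of the barrier, and Mn1-P2 is 2.25 Å at the top of the barrier. Mn1-P6 is 2.26 Å at the top of the barrier.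

The drawn product is an alkoxide at O4 with the former H1 on C3, beside a cationic manganese that keeps its pincer and both carbon monoxide ligands. At the end H7 is still on N7 and holds O4, and the two ions lie together as a pair. At the end H1 still bridges to Mn1, a contact that is not drawn. No bond lengths are given for the start and the end, as too few were checked. Only this one step of the cycle was computed.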